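Question: how high is the barrier of the rearrangement `CO[C:3](=[CH2:4])[O:6][CH2:1][C:8](c1cccc(F)c1)=[CH2:2]>>CO[C:3]([CH2:4][CH2:2][C:8](c1cccc(F)c1)=[CH2:1])=[O:6]`, and what does that figure depend on?

Start from the reactant `CO[C:3](=[CH2:4])[O:6][CH2:1][C:8](c1cccc(F)c1)=[CH2:2]`. C3 carries a methoxy group, the methylene end C4 and the oxygen O6. O6 is joined to the methylene C1, C1 to C8, and C8 bears the fluorophenyl ring and the methylene end C2. The chain C4, C3, O6, C1, C8, C2 can therefore close on itself. C4-C2 forms and O6-C1 breaks. C3-O6 rises to a double bond and C4-C3 drops to a single bond. C1-C8 rises to a double bond and C8-C2 drops to a single bond. The product `[CH2:1]=[C:8]([CH2:2][CH2:4][C:3](=[O:6])OC)c1cccc(F)c1` is a methyl ester in which C8 keeps its aryl group. At the transition state the reacting atoms form a ring of six atoms in a chair shape.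

The forecaster reasoned that the methoxy group on C3 would support positive character developing there as the carbon-oxygen bond loosens. It reasoned that this should bring the barrier below that of a plain allyl vinyl ether. The forecaster thought that the aryl group would stay conjugated with the alkene on both sides and would neither help nor hinder. For the reaction energy, the forecaster argued that exchanging a carbon-oxygen single bond and a carbon-carbon double bond for an ester carbonyl and a carbon-carbon single bond should release much energy.

A convention comes before any energy: what follows is electronic energy at ωB97M-V/def2-TZVP on geometries from B3LYP-D3(BJ)/def2-SVP in the gas phase wherever nothing else is named, with each barrier counted from the reactant at its lowest located minimum. For the chair saddle point the calculation gives a barrier of 22.7 kcal/mol in electronic energy above the reactant at its lowest located minimum at ωB97M-V/def2-TZVP//B3LYP-D3(BJ)/def2-SVP in the gas phase. On the height of the step, the blind forecast of 25.0 kcal/mol for the barrier in electronic energy above the reactant at its lowest located minimum at ωB97M-V/def2-TZVP//B3LYP-D3(BJ)/def2-SVP in the gas phase came out 2.3 kcal/mol too high. The energy balance of the two sides is a reaction energy of -37.0 kcal/mol in electronic energy between the separate, relaxed molecules of the two sides at ωB97M-V/def2-TZVP//B3LYP-D3(BJ)/def2-SVP in the gas phase. The blind forecast of -25.0 kcal/mol for the reaction energy in electronic energy between the separate, relaxed molecules of the two sides at ωB97M-V/def2-TZVP//B3LYP-D3(BJ)/def2-SVP in the gas phase came out 12.0 kcal/mol too high.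

The starting point of the count is the next thing to vary. Following the path back from the saddle point leads to a minimum of its own, and from there one finds a barrier of 20.1 kcal/mol in electronic energy above the minimum at the reactant end of the path at ωB97M-V/def2-TZVP//B3LYP-D3(BJ)/def2-SVP in the gas phase.

Then the level of theory, on unchanged geometries: with the saddle point and the minima on both sides kept as optimised at B3LYP-D3(BJ)/def2-SVP, the barrier in electronic energy above the reactant at its lowest located minimum in the gas phase comes to 18.6 kcal/mol at B3LYP-D3(BJ)/def2-SVP, 16.5 kcal/mol at B3LYP-D3(BJ)/6-31G(d), 20.8 kcal/mol at PBE0-D3(BJ)/def2-SVP, 22.1 kcal/mol at ωB97X-D/6-311+G(d,p) and 22.7 kcal/mol at ωB97M-V/def2-TZVP. Each can be referred to the level of the geometry. For the other basis set, set against B3LYP-D3(BJ)/def2-SVP, B3LYP-D3(BJ)/6-31G(d)//B3LYP-D3(BJ)/def2-SVP lowers the barrier, counted from the reactant at its lowest located minimum, by 2.1 kcal/mol, both in electronic energy in the gas phase. With the second functional, set against B3LYP-D3(BJ)/def2-SVP, PBE0-D3(BJ)/def2-SVP//B3LYP-D3(BJ)/def2-SVP raises the barrier, counted from the reactant at its lowest located minimum, by 2.1 kcal/mol, both in electronic energy in the gas phase. Finally, set against B3LYP-D3(BJ)/def2-SVP, ωB97X-D/6-311+G(d,p)//B3LYP-D3(BJ)/def2-SVP raises the barrier, counted from the reactant at its lowest located minimum, by 3.4 kcal/mol, both in electronic energy in the gas phase.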